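Question: what has to happen to the bonds in `CC(C)[C:4](C)=[C:7]=O.CC[CH:6]=[O:5]>>CC[C@@H:6]1[C@:4](C)(C(C)C)[C:7](=O)[O:5]1`, and what barrier does this step carry?

Two bonds have to be made, C4-C6 and C7-O5. No bond has to be broken outright: C4-C7 drops to a single bond, and C6-O5 drops to a single bond.

The structures show where these changes fall. One partner is a ketene, `C[C:4](=[C:7]=O)C(C)C`: C4 carries a methyl group and an isopropyl group and is doubly bonded to C7, and C7 is doubly bonded in turn to an oxygen atom that bears no label. So C7 has two neighbours and two double bonds. The other partner is the aldehyde `CC[CH:6]=[O:5]`, whose carbonyl carbon C6 carries an ethyl group and one hydrogen, with O5 as its carbonyl oxygen.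

The product `CC[C@H:6]1[O:5][C:7](=O)[C@@:4]1(C)C(C)C` has a four-membered ring, running C4, C6, O5, C7 and back to C4. The unlabelled oxygen stays doubly bonded to C7, so C7 ends as the carbonyl carbon of a cyclic ester, with O5 as its ring oxygen.

Counting neighbours gives the account atom by atom. C4 has three neighbours in the ketene and four in the product: the methyl carbon, the isopropyl carbon, C7 and C6. C6 has three in the aldehyde and four in the product: the ethyl carbon, its hydrogen, O5 and C4. C7 has two and then three, and O5 has one and then two. Both C4 and C6 are stereocentres in the product as drawn. No hydrogen moves, and the methyl, isopropyl and ethyl groups pass through the step unchanged.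

What remains is the height of the barrier.

No structure was relaxed in a solvent: each number there rests on single points at the gas-phase geometries and is set against the gas phase; energies are electronic, at B3LYP-D3(BJ)/def2-SVP, the barrier counted from the complex of the two partners; 0.5 kcal/mol or less counts as about the same. The calculation gives this step a barrier of 28.4 kcal/mol in the gas phase. In acetonitrile the conductor-like model lowers the barrier by 1.9 kcal/mol and SMD lowers it by 2.2 kcal/mol. In toluene the conductor-like model lowers the barrier by 1.0 kcal/mol and SMD lowers it by 1.0 kcal/mol. Acetonitrile leaves the barrier 0.9 kcal/mol below where toluene leaves it, both in the conductor-like model. By charge is meant the IAO charge. The labelled atoms are C4 and C7 of the ketene and C6 and O5 of the aldehyde, and at them C4-C6 and C7-O5 form, and C4-C7 and C6-O5 each drop to a single bond. The labelled atoms bear 0.11 e less charge, whatever its sign, at the transition state than at the reactant end of the path. Of every 100 steps computed alike whose labelled atoms bear over 0.10 e less charge, signs aside, at the transition state, acetonitrile in the conductor-like model lowers the barrier in 31, leaves it about the same in 36 and raises it in 33: this step is one of the 31 with the lower barrier; in SMD acetonitrile lowers this step's barrier.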